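What does the step `CC(=O)[N-:7]/[N+:3](C)=[N:6]/C(F)(F)F.FC(F)(F)[C:8]#[CH:1]>>CC(=O)[N:7]1[N:3](C)[N:6](C(F)(F)F)[C:8](C(F)(F)F)=[CH:1]1` join, at which atoms, and what stands on those atoms as drawn?

An acetyl group sits on N7, a methyl group on N3 and a trifluoromethyl group on N6, and these three nitrogens form the open chain of the first molecule on the left. The second molecule on the left is a terminal alkyne, with a trifluoromethyl group on C8 and a hydrogen on C1.

As drawn, from left to right, this step is a 1,3-dipolar cycloaddition of an azimine to an alkyne.

In the azimine, N7 carries a formal negative charge and N3 a formal positive charge, and N3 is double-bonded to N6. C8 and C1 are joined by a triple bond. The right-hand side is a single molecule with a ring of five atoms, N7, N3, N6, C8 and C1: three nitrogens in a row and two carbons, with no formal charge. Two bonds form, N6-C8 and N7-C1. N6-C8 joins the nitrogen bearing one trifluoromethyl group to the alkyne carbon bearing the other, so the two trifluoromethyl groups stand on neighbouring ring atoms. N7-C1 joins the nitrogen bearing the acetyl group to the carbon bearing the hydrogen. No pair of atoms bonded on the left comes apart on the right. N6-N3 drops to a single bond, and C8-C1 drops to a double bond. In the ring, N3 has three single bonds, to N7, N6 and its methyl group, and N6 has three single bonds, to N3, C8 and its trifluoromethyl group.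

One set of geometries, optimised at B3LYP-D3(BJ)/def2-SVP, serves both levels; reaction energies are differences between the separate, relaxed molecules of the two sides; electronic energies in the gas phase are used throughout. This step's reaction energy is -67.6 kcal/mol at M06-2X/def2-TZVP and -68.9 kcal/mol at ωB97M-V/def2-TZVP; that is a shift of -1.3 kcal/mol. Within the class, over 413 counted steps, the shift has a median of -2.8 kcal/mol, eight of ten from -3.7 kcal/mol to -1.8 kcal/mol; this step, one of those counted, lies over that span. With a further step of this class in hand, the reaction energy at ωB97M-V/def2-TZVP is estimated as the one at M06-2X/def2-TZVP less 2.8 kcal/mol, with a margin of 1.0 kcal/mol (how far that span reaches from its median); that margin is on the change of level alone. Worked on this step, -67.6 kcal/mol less 2.8 kcal/mol makes -70.4 kcal/mol; the calculation at ωB97M-V/def2-TZVP has -68.9 kcal/mol; the two values lie 1.5 kcal/mol apart, outside the margin.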